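In `CC[n:1]1[n:9][c:3](-c2ccc(Br)cc2)[o:4][c:8]1=O>>CC[N-:1][N+:9]#[C:3]c1ccc(Br)cc1.O=[C:8]=[O:4]`, an ethyl group sits on N1, a para-bromophenyl group sits on C3, and C8 carries a carbonyl oxygen outside the ring. The ethyl group is joined to N1 through its methylene carbon, and the bromine stands para to the carbon-carbon bond that links the phenyl ring to C3. The reactant is an uncharged five-membered ring of two nitrogens, two carbons and one oxygen. N1 is joined to N9, N9 to C3, C3 to O4, O4 to C8, and C8 to N1, so the two nitrogens stand side by side and the ring oxygen lies between the two ring carbons. N9 and O4 bear no group of their own. C3 is drawn with a double bond to N9, and C8 is bonded to three heteroatoms: N1, O4 and the carbonyl oxygen. In the reaction, one molecule gives two: C3-O4 breaks and N1-C8 breaks, and the ring is lost. C8 departs with O4 and the carbonyl oxygen as carbon dioxide, in which C8-O4 rises to a double bond. The other product is an open chain in which C3-N9 rises to a triple bond, N9 bears a positive formal charge and N1 a negative one.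

We have computed 47 reactions of this reaction's class ourselves and counted them into a card (a summary in numbers, counted over reactions of one class); as drawn, each of them is a loss of carbon dioxide from a 1,3,4-oxadiazol-2(3H)-one to a nitrile imine; these reactions all start from a 3-methyl-1,3,4-oxadiazol-2-one with an aryl or hetaryl group at position 5, a 3-ethyl-1,3,4-oxadiazol-2-one with an aryl or hetaryl group at position 5, or a 5-methyl-1,3,4-oxadiazol-2-one with an aryl or hetaryl group on nitrogen 3. Measured from the minimum at the reactant end of the path, every barrier here is an electronic energy at ωB97M-V/def2-TZVP//B3LYP-D3(BJ)/def2-SVP in the gas phase. The card's barriers: median 60.2 kcal/mol; eight in ten from 58.5 kcal/mol to 62.3 kcal/mol. On its own members, one left out at a time, the card's estimate errs by 1.3 kcal/mol on the mean and stays within two kcal/mol for 79% of them. For this reaction, left out of the count, the card says 60.1 kcal/mol. Computed, this reaction's barrier comes to 60.8 kcal/mol. This barrier lies inside the span in which eight of ten of the card's barriers lie. The estimate is 0.7 kcal/mol too low; this miss is smaller than the card's mean error, 1.3 kcal/mol. At the saddle point, eight of ten of the card's reactions show C3-O4 at 2.28 Å to 2.48 Å; estimate 2.46 Å, calculation 2.48 Å; eight of ten of the card's reactions show N1-C8 at 1.66 Å to 1.77 Å; estimate 1.68 Å, calculation 1.66 Å.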